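Which bonds have to be made and broken in `CC[C:9](=[O:6])/[CH:1]=[C:4](/C)[O:2][C:3](=O)c1cc(F)cc(F)c1>>CC/[C:9]([O:6][C:3](=O)c1cc(F)cc(F)c1)=[CH:1]/[C:4](C)=[O:2]`? O6-C3 forms and O2-C3 breaks. As drawn, from left to right, this step is a 1,5-shift of an acyl group between the two oxygens of an enol ester of a 1,3-dicarbonyl compound.

What is the reactant? `CC[C:9](=[O:6])/[CH:1]=[C:4](/C)[O:2][C:3](=O)c1cc(F)cc(F)c1` is a neutral molecule in which an open-chain run of five atoms, O6, C9, C1, C4 and O2, links the two oxygens. O6 is the ketone oxygen, doubly bonded to C9. C9 is joined by a single bond to C1, C1 by a double bond to C4, and C4 by a single bond to O2. O2 bridges C4 and the acyl carbon C3.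

What sits at the reacting atoms? C9 bears an ethyl group, C4 bears a methyl group, and C1 bears one hydrogen. C3 bears a doubly bonded oxygen that stays outside the list of changing bonds, and also a phenyl ring with fluorine on both meta positions.

What happens along the run of five atoms? O6-C9 drops to a single bond and C9-C1 rises to a double bond. C1-C4 drops to a single bond and C4-O2 rises to a double bond.

What is new in the product? In `CC/[C:9](=[CH:1]/[C:4](C)=[O:2])[O:6][C:3](=O)c1cc(F)cc(F)c1`, the difluorobenzoyl group stands on O6, C9 is the enol ester carbon, and C4 is a ketone carbon bearing O2 and the methyl group. Reactant and product are isomers, and the ends of the chain differ only in ethyl against methyl.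

Electronic energies in the gas phase, barriers from the reactant at its lowest located minimum; both levels on geometries from B3LYP-D3(BJ)/def2-SVP. From B3LYP-D3(BJ)/def2-SVP to B3LYP-D3(BJ)/def2-TZVP this step's barrier goes from 14.9 kcal/mol to 14.7 kcal/mol: by -0.2 kcal/mol. The 160 steps of its class computed alike show -0.1 kcal/mol in the median for that change, eight of ten between -0.5 kcal/mol and +0.7 kcal/mol: this step lies inside that span. The class's median move, -0.1 kcal/mol, is small: what counts on a next step of this class computed alike is the allowance: the barrier at B3LYP-D3(BJ)/def2-SVP with the median added came within 0.8 kcal/mol of the barrier at B3LYP-D3(BJ)/def2-TZVP in eight of ten or more of these steps. For this step too the sum came within the allowance: 14.8 kcal/mol, 0.1 kcal/mol from its barrier at B3LYP-D3(BJ)/def2-TZVP.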